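Both reactants, `COc1ccc([C:2]2=[C:6](C)[CH2:5][O:1][C:4](=O)[CH2:3]2)cc1` and `CC(=O)O[C:2]1=[C:6](C)[CH2:5][O:1][C:4](=O)[CH2:3]1`, are six-membered rings with one ring oxygen, one carbonyl carbon and one ring double bond. That double bond joins C2 to C6, and C6 carries a methyl group in both. The two differ in the group on C2: 4-methoxyphenyl in one, acetoxy in the other.

What happens to the atoms around that group? C3-C4 and C5-O1 break. C3-C2 and C6-C5 rise to double bonds, and C2-C6 drops to a single bond. O1-C4 gains double-bond character, and carbon dioxide leaves behind the diene `C=C(C)C(=C)c1ccc(OC)cc1` or `C=C(C)C(=C)OC(C)=O`. The varied group therefore stands on a reacting atom.

What should the change do to the barrier? The forecaster pictured a transition state with some charge separation. It reasoned that the departing carbon dioxide unit would take up electron density and that the fragment over C5, C6 and C2 would turn electron poor. The forecaster expected any group on C2 able to push density into that fragment to bring the barrier down. The 4-methoxyphenyl group should do this well, with its ring conjugated to C2 and its methoxy group feeding density through the ring. The acetoxy group should be a weak donor, since the neighbouring carbonyl would claim the lone pair of its oxygen. It expected the 4-methoxyphenyl member to have the lower barrier, and it guessed a size for the gap.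

What follows is electronic energy at ωB97M-V/def2-TZVP on geometries from B3LYP-D3(BJ)/def2-SVP in the gas phase wherever nothing else is named, with each barrier counted from the reactant at its lowest located minimum. First the direction: the blind forecast that the 4-methoxyphenyl member would have the lower barrier holds: the barrier in electronic energy above the reactant at its lowest located minimum at ωB97M-V/def2-TZVP//B3LYP-D3(BJ)/def2-SVP in the gas phase for the 4-methoxyphenyl member, 42.8 kcal/mol, is lower than that for the acetoxy member, 44.5 kcal/mol. The blind forecast of 2.5 kcal/mol for the gap by which the 4-methoxyphenyl member would lie below the other, both barriers taken in electronic energy above the reactant at its lowest located minimum at ωB97M-V/def2-TZVP//B3LYP-D3(BJ)/def2-SVP in the gas phase, came out 0.8 kcal/mol too large, which counts as a hit. With the 4-methoxyphenyl group on C2 in place of the acetoxy group, the barrier in electronic energy above the reactant at its lowest located minimum at ωB97M-V/def2-TZVP//B3LYP-D3(BJ)/def2-SVP in the gas phase of the 4-methoxyphenyl member lies 1.7 kcal/mol below that of the acetoxy member.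

How far along do the two transition states stand? The bond orders are of Wiberg's kind, in the IAO basis, at B3LYP-D3(BJ)/def2-SVP. The mean share of their change in bond order that the two breaking bonds have made at the transition state of the acetoxy member, 52%, and that at the transition state of the 4-methoxyphenyl member, 51%, are about the same. The transition state is central in both members. As for where the step ends, the reaction energy in electronic energy between the separate, relaxed molecules of the two sides at ωB97M-V/def2-TZVP//B3LYP-D3(BJ)/def2-SVP in the gas phase for the acetoxy member, 2.9 kcal/mol, and that for the 4-methoxyphenyl member, 3.4 kcal/mol, are about the same.

Which breaking bond has come further in each member? At the transition state of the 4-methoxyphenyl member, C5-O1 is further along than C3-C4, and at the transition state of the acetoxy member, C5-O1 is further along than C3-C4. How evenly the two bonds change is a separate question. The synchronicity at the transition state of the acetoxy member, 0.61, is larger than that at the transition state of the 4-methoxyphenyl member, 0.55.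

Now the two breaking bonds one at a time, as distances. C3 is bonded to C2, the carbon that bears the group. C3-C4 at the transition state of the 4-methoxyphenyl member, 1.69 Å, is shorter than that bond at the transition state of the acetoxy member, 1.73 Å. C5 is bonded to C6, the neighbour of C2. C5-O1 at the transition state of the acetoxy member, 2.21 Å, is shorter than that bond at the transition state of the 4-methoxyphenyl member, 2.28 Å.

Does this distance go along with the barrier in this pair?

In this pair the lower barrier in electronic energy above the reactant at its lowest located minimum at ωB97M-V/def2-TZVP//B3LYP-D3(BJ)/def2-SVP in the gas phase goes with the longer C5-O1 distance at the transition state.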